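The dipole `O=C1CC[N+:9](=[CH2:5])[N-:8]1` is a five-membered ring. N8 bears the negative formal charge and is bonded to the ring's carbonyl carbon. N9 bears the positive formal charge and a double bond to the methylene end C5. The alkene `NC(=O)[CH:3]=[CH2:6]` has a carbamoyl group on C3 and ends in the methylene carbon C6; the alkene `C1CC1[CH:3]=[CH2:6]` has a cyclopropyl group in that place. The carbamoyl member is drawn as `O=C1CC[N+:9](=[CH2:5])[N-:8]1.NC(=O)[CH:3]=[CH2:6]>>NC(=O)[C@@H:3]1[N:8]2C(=O)CC[N:9]2[CH2:5][CH2:6]1`, and the cyclopropyl member as `O=C1CC[N+:9](=[CH2:5])[N-:8]1.C1CC1[CH:3]=[CH2:6]>>O=C1CC[N:9]2[CH2:5][CH2:6][C@H:3](C3CC3)[N:8]12`. C5-C6 forms and N8-C3 forms. C6-C3 drops to a single bond, and C5-N9 drops to a single bond. The varied group stands directly on C3, an atom that gains a bond to N8.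

From the structures alone, the carbamoyl group would be expected to lower the empty orbital of the alkene. The forecaster reasoned that the carbonyl of that group would stabilize the charge developing at C3. It reasoned that the cyclopropyl group would offer no low-lying empty orbital and could not stabilize such charge. The forecaster concluded that the carbamoyl member would have the lower barrier by a stated margin.

Unless the sentence names something else, read every energy as electronic energy at ωB97M-V/def2-TZVP on geometries from B3LYP-D3(BJ)/def2-SVP in the gas phase and every barrier as measured from the separated molecules. The blind forecast that the carbamoyl member would have the lower barrier holds: the barrier in electronic energy above the separated molecules at ωB97M-V/def2-TZVP//B3LYP-D3(BJ)/def2-SVP in the gas phase for the carbamoyl member, 0.7 kcal/mol, is lower than that for the cyclopropyl member, 7.7 kcal/mol. As to the size of the gap, the blind forecast of 3.0 kcal/mol for the gap by which the carbamoyl member would lie below the other, both barriers taken in electronic energy above the separated molecules at ωB97M-V/def2-TZVP//B3LYP-D3(BJ)/def2-SVP in the gas phase, came out 4.0 kcal/mol too small. In the calculation, the barrier in electronic energy above the separated molecules at ωB97M-V/def2-TZVP//B3LYP-D3(BJ)/def2-SVP in the gas phase of the carbamoyl member lies 7.0 kcal/mol below that of the cyclopropyl member.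

The carbamoyl member passes through an endo transition state, with the carbonyl of the carbamoyl group s-cis to the C6-C3 double bond, and the cyclopropyl member through an endo transition state. By bond order is meant the Wiberg bond order in the IAO basis, by charge the IAO charge, at B3LYP-D3(BJ)/def2-SVP. The transition state is early in both members. The bonds to ask about are N8-C3, which reaches the carbon bearing the group, and then C5-C6. The two members are about the same in the share of its change in bond order that C5-C6 has made, the share of its change in bond order that N8-C3 has made and the charge on C5, all at the transition state. Between these two bonds, C5-C6 is further along than N8-C3 at the transition state of the carbamoyl member.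

At the end of the step, the reaction energy in electronic energy between the separate, relaxed molecules of the two sides at ωB97M-V/def2-TZVP//B3LYP-D3(BJ)/def2-SVP in the gas phase for the carbamoyl member, -49.5 kcal/mol, is lower than that for the cyclopropyl member, -47.5 kcal/mol. One further comparison concerns the barriers. The barrier in electronic energy above the separated molecules at B3LYP-D3(BJ)/def2-SVP in the gas phase for the carbamoyl member, -6.1 kcal/mol, is lower than that for the cyclopropyl member, 2.1 kcal/mol.

Now the charges on the atoms of the N8-C3 bond. For the substituted carbon, the charge on C3 at the transition state of the cyclopropyl member, -0.08 e, is more positive than that at the transition state of the carbamoyl member, -0.17 e. Its partner in that bond appears as N8 with a charge of -0.29 e at the transition state of the carbamoyl member, beside N8 with a charge of -0.31 e at the transition state of the cyclopropyl member. At the methylene end of the alkene, the charge on C6 at the transition state of the carbamoyl member, -0.27 e, is more positive than that at the transition state of the cyclopropyl member, -0.32 e.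

Does the charge on C6 go along with the barrier in this pair?

In this pair the lower barrier in electronic energy above the separated molecules at ωB97M-V/def2-TZVP//B3LYP-D3(BJ)/def2-SVP in the gas phase goes with the less negative charge on C6 at the transition state.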